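`C=CC(=O)[C@@H]1C[C@H:2]2[N:3]=[N:7][C@@H:6]1[CH:5]=[N:8]2`

As somebody who has to make this compound, I look at the drawing and ask what sits around the atoms that will react. The molecule is a cage. C2 and C6 are its two bridgeheads, and three bridges of two atoms each join them. One bridge is N3 and N7, held by a double bond. Another is C5 and N8, also held by a double bond. The third is a saturated two-carbon bridge. In that bridge a methylene carbon stands next to C2, and the carbon next to C6 carries the side chain, a ketone whose carbonyl carbon also bears a vinyl group. C5 carries a hydrogen and nothing else, and so does each bridgehead. N3, N7 and N8 carry no substituent at all.

The step as drawn is `C=CC(=O)[C@@H]1C[C@H:2]2[N:3]=[N:7][C@@H:6]1[CH:5]=[N:8]2>>C=CC(=O)[C@@H]1C[CH:2]=[N:8][CH:5]=[CH:6]1.[N:7]#[N:3]`.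

As drawn, from left to right, this step is a retro-Diels-Alder loss of dinitrogen from the bicyclic adduct of an azine and an alkene.

Now read the two sides against each other. C6-N7 breaks and N3-C2 breaks, and N3 and N7 leave as dinitrogen, drawn with a triple bond. What stays is a ring, and its atoms can be counted off: the carbon with the side chain, the methylene carbon, C2, N8, C5 and C6, six in all. In that ring C2-N8 rises to a double bond, C6-C5 rises to a double bond, and N8-C5 drops to a single bond. The ketone and the vinyl group appear unchanged on the right-hand side.

That leaves several things open. Where on the path does the transition state lie? Do C6-N7 and N3-C2 change together or one after the other? How high is the climb, and how much energy does the step release?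

A word on the numbers: the level is B3LYP-D3(BJ)/def2-SVP in the gas phase and the energies are given in electronic energy, unless something else is named; a barrier is counted from the minimum at the reactant end of the path. For the bonds, the charges are IAO charges and the bond orders are of Wiberg's kind, in the IAO basis.

The place to look on the climb is the pair of bonds that hold N3 and N7 on the bridgeheads. 25% into the stretch of the path in which the bonds change, the electronic energy at B3LYP-D3(BJ)/def2-SVP in the gas phase stands at 7.2 kcal/mol above the minimum at the reactant end of the path; C6-N7 is 1.85 Å long (bond order 0.58), N3-C2 is 1.77 Å long (0.62).

On to the top of the climb. The transition state lies at 27% of the stretch of the path in which the bonds change, and judged by how far the bond changes have come, the transition state is early. The climb comes out as a barrier in electronic energy above the minimum at the reactant end of the path at B3LYP-D3(BJ)/def2-SVP in the gas phase that comes to 7.3 kcal/mol, and beside it stands a barrier in electronic energy above the minimum at the reactant end of the path at ωB97M-V/def2-TZVP//B3LYP-D3(BJ)/def2-SVP in the gas phase that comes to 10.7 kcal/mol.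

How do the two breaking bonds compare at the top? C6-N7 and N3-C2 are about equally far along at the transition state. Over the stretch as a whole, C6-N7 reaches half of its change at 33% of the stretch of the path in which the bonds change, and N3-C2 reaches half of its change at 36% of that stretch. And the shape of the whole path? The path has a single stage.

On the other side of the top, look again at the same two bonds to the nitrogen pair. 98% into the stretch of the path in which the bonds change, the electronic energy at B3LYP-D3(BJ)/def2-SVP in the gas phase stands at 21.2 kcal/mol below the minimum at the reactant end of the path; C6-N7 is 2.50 Å long (bond order 0.05), N3-C2 is 2.48 Å long (0.05).

The point at 98% of that stretch is not the path's end: its energy stands 11.7 kcal/mol above the minimum at the product end of the path. For the whole step, the calculation finds a reaction energy in electronic energy between the minima at the two ends of the path at B3LYP-D3(BJ)/def2-SVP in the gas phase that comes to -32.9 kcal/mol.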